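Start with what the drawings show. The parent ring `[cH:6]1[cH:8][nH:3][cH:2][n:4]1` is a five-membered ring with two nitrogens, and the second substrate `N#C[c:2]1[n:4][cH:6][cH:8][nH:3]1` is the same ring with a cyano group on C2, the carbon between N3 and N4. The labelled reaction for the parent is `[cH:8]1[cH:6][n:4][cH:2][nH:3]1>>[CH2:6]1[N:4]=[CH:2][NH+:3]=[C-:8]1`. H8 starts on C8, the carbon next to the nitrogen that carries a hydrogen, and ends on the neighbouring carbon C6. C8-H8 breaks and C6-H8 forms. In the product `[C-:8]1=[NH+:3][CH:2]=[N:4][CH2:6]1` C6 carries two hydrogens, C8 is drawn with a negative formal charge and N3 with a positive one. The varied group stands on C2. That atom neither gains nor gives up a bond to H8, and it is joined directly to N3 and N4 but not to C6 or C8.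

What would one make of this without a computer? The forecaster reasoned that a group off the migrating hydrogen could only adjust the barrier through the ring. It argued that the cyano group, pulling electrons, would sit right beside the nitrogen that turns positive. It thought that the negative charge growing on C8 would lie further from the group and would get little help from it. The forecaster expected the cyano group to give up some of its conjugation with the ring along the path. From this it expected the hydrogen member to have the lower barrier, and it expected the gap to be slight.

A word on conventions: unless something else is named, an energy here is an electronic energy at ωB97M-V/def2-TZVP on geometries from B3LYP-D3(BJ)/def2-SVP in the gas phase, and a barrier is counted from the minimum at the reactant end of the path. On the order of the two, the blind forecast that the hydrogen member would have the lower barrier holds: the barrier in electronic energy above the minimum at the reactant end of the path at ωB97M-V/def2-TZVP//B3LYP-D3(BJ)/def2-SVP in the gas phase for the cyano member, 65.5 kcal/mol, is higher than that for the hydrogen member, 61.7 kcal/mol. As for the size of the difference, the blind forecast of 1.5 kcal/mol for the gap by which the hydrogen member would lie below the other, both barriers taken in electronic energy above the minimum at the reactant end of the path at ωB97M-V/def2-TZVP//B3LYP-D3(BJ)/def2-SVP in the gas phase, came out 2.3 kcal/mol too small. Put directly from one member to the other, the barrier in electronic energy above the minimum at the reactant end of the path at ωB97M-V/def2-TZVP//B3LYP-D3(BJ)/def2-SVP in the gas phase of the cyano member lies 3.8 kcal/mol above that of the hydrogen member.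

Now the transition states, where H8 sits in a three-membered ring with C6 and C8. For what comes next, bond orders are Wiberg bond orders in the IAO basis, at B3LYP-D3(BJ)/def2-SVP. The bond to ask about is the one that H8 leaves, then the one it makes: at the transition state of the hydrogen member, C8-H8 and C6-H8 are about equally far along. Setting the two substrates side by side, the two members are about the same in the mean share of their change in bond order that the two forming and breaking bonds have made, the share of its change in bond order that C6-H8 has made, the share of its change in bond order that C8-H8 has made and the synchronicity, all at the transition state. On the position along the path, the transition state is central in both members.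

That leaves the far end of the step, the charge-separated ring. There the calculation finds that the reaction energy in electronic energy between the minima at the two ends of the path at ωB97M-V/def2-TZVP//B3LYP-D3(BJ)/def2-SVP in the gas phase for the hydrogen member, 48.0 kcal/mol, is lower than that for the cyano member, 51.5 kcal/mol.

The geometries come from their own method, which has barriers too. The parent ring shows a barrier for the hydrogen member of 65.5 kcal/mol in electronic energy above the minimum at the reactant end of the path at B3LYP-D3(BJ)/def2-SVP in the gas phase. The substituted ring shows a barrier for the cyano member of 69.6 kcal/mol in electronic energy above the minimum at the reactant end of the path at B3LYP-D3(BJ)/def2-SVP in the gas phase.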